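`[F:8][C:3][F:5].CCOC(C)(C)[C:9]#[CH:1]>>CCOC(C)(C)[C:9]1=[CH:1][C:3]1([F:8])[F:5]`

`[F:8][C:3][F:5].CC(C)(c1cccc(F)c1)[C:9]#[CH:1]>>CC(C)(c1cccc(F)c1)[C:9]1=[CH:1][C:3]1([F:8])[F:5]`

Read from left to right, both reactions drawn here are of one class: each is an addition of a singlet carbene to an alkyne (a cyclopropene forms).

The single change between the two structures is one group on the side chain of the alkyne: the ethoxy member carries an ethoxy group, bound through its oxygen, where the 3-fluorophenyl member carries a benzene ring, bound through a ring carbon and bearing a fluorine at the meta position. That group stands on a carbon that also holds two methyl groups. This carbon is bonded directly to C9 and takes part in no bond change; it is the one atom between the changed group and the reacting atom C9. In both reactions the other partner is difluorocarbene, in which C3 holds F8 and F5 and nothing else. The alkyne is terminal: C1 bears the hydrogen, C9 bears the side chain, and a triple bond joins the two. Two bonds form, C3-C1 and C3-C9, and no bond breaks as drawn; the C1-C9 triple bond drops to a double bond. F8 and F5 stay on C3. Each product is a cyclopropene, a three-membered ring with one double bond. In it C3 is the saturated ring carbon with both fluorines, C1 still bears its hydrogen, and C9 bears the intact side chain, with the ether oxygen in the ethoxy member and the fluorinated benzene ring in the 3-fluorophenyl member.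

Either member's barrier starts from the separated molecules; every barrier below is computed at B3LYP-D3(BJ)/def2-SVP in the gas phase; the geometries come from B3LYP-D3(BJ)/def2-SVP for both kinds of energy, the harmonic frequencies from the same level; a gap is called only where it is larger than 1.0 kcal/mol; for the free energies every molecule counts as an ideal gas at 1 atm and 298.15 K; two freely moving molecules have become one body at the saddle point, which trades translation and rotation for vibration, and the free energy counts this trade where the electronic energy does not.

The ethoxy member's barrier stands at 4.9 kcal/mol and the 3-fluorophenyl member's at 5.7 kcal/mol in electronic energy; at 0.8 kcal/mol apart the two are too close to call.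

The barriers in free energy are 16.3 kcal/mol for the ethoxy member and 17.5 kcal/mol for the 3-fluorophenyl member; the ethoxy member's is the lower by 1.2 kcal/mol.

From electronic energy to free energy the ethoxy member's barrier moves by +11.4 kcal/mol and the 3-fluorophenyl member's by +11.8 kcal/mol; the 3-fluorophenyl member's barrier less the ethoxy member's makes a gap of +0.8 kcal/mol before the change and of +1.2 kcal/mol after, a move of 0.4 kcal/mol.

Among 79 counted pairs that 36 reactions of the class form, the sizes of the moves have these medians: 11.8 kcal/mol for a barrier, 0.2 kcal/mol for a gap; for eight of ten gaps the move is 0.5 kcal/mol or less; the order that is called in electronic energy, in 33 pairs, stands in free energy in 30, is turned round in none and is too close to call in 3; this pair is among those counted.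

For a further pair of this class, the gap in free energy is usually found within 0.5 kcal/mol of the gap in electronic energy; the barriers themselves move at least twice as far: 11.8 kcal/mol in the median against 0.2 kcal/mol; these numbers leave aside how near the harmonic treatment comes to the truth.

With 0.4 kcal/mol, the move of this pair's gap lies within the allowance of 0.5 kcal/mol; too close to call in electronic energy, the pair's order is called in free energy: the ethoxy member has the lower barrier.

How often such an estimate holds was counted on some computed cases of the class; for further cases it may hold less often.

Outside that comparison, on the same geometries, the more reliable ωB97M-V/def2-TZVP gives electronic barriers of 11.9 kcal/mol for the ethoxy member and 12.3 kcal/mol for the 3-fluorophenyl member.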